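Look at the structure: `[n:7]1[c:1](scc1)[NH:4][C:8](/[C:9]([C:6](OC)=[O:2])=C1/N(C(c2ccccc2)=CS1)c1ccccc1)=[O:3]`. Start at the methyl group of the ester, pass through its oxygen to the carbonyl carbon C6, which carries O2, and you arrive at the central carbon C9. C9 is joined by a double bond to a ring holding sulfur and nitrogen, with one phenyl ring on that nitrogen and another on the neighbouring ring carbon. Its remaining neighbour is C8, which carries O3. Step from C8 to N4 and you stand at the moving part, for N4 holds H4 and C1 of the thiazole ring, the ring that also contains N7. What happens along C8-N4? No bond forms or breaks: this is a turn around the bond from carbon to nitrogen in an N-aryl amide. Where do the numbers come from? The origin of the energies and structures is a neural network potential named OrbMol v2.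

The forecaster took the start for the usual trans-type secondary amide, with C1 on the O3 side and H4 reaching towards O2 to close a hydrogen-bonded ring, perhaps helped by a gentle contact between the thiazole sulfur and O3. Rotation, the forecaster reasoned, removed the nitrogen lone pair's overlap with the carbonyl and broke that hydrogen bond. The electron-poor thiazole and the push-pull alkene were both judged to trim the intrinsic barrier, while the lost contacts added several units of energy back. The end state was pictured with H4 beside O3 and the thiazole swung towards C9, against the ester and the phenyl ring on the neighbouring ring nitrogen, and with little compensation from N7 it was placed well uphill. At the saddle point, the forecaster saw C8-N4 losing its partial double-bond character as N4 pyramidalised, and so pictured a clear stretch of that bond.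

What did the calculation find? In the first minimum C1 stands on the side of O3, and in the second minimum H4 does. In the first minimum the dihedral angle O3-C8-N4-H4 is about 170°, at the transition state 103°, in the second minimum about 5°. The dihedral angle O3-C8-N4-C1 reads -118° in the transition structure, against about -5° in the first minimum and about -145° in the second minimum. At the transition state both groups on N4 lean away from O3, one on each face of the carbonyl plane. The distance H4···O2 runs from 1.9 Å in the first minimum to 2.7 Å at the saddle and to 3.9 Å in the second minimum. The angle sum at N4 goes from 360° in the first minimum to about 345° at the saddle point and to 354° in the second minimum. A turn about N4-C1 comes with the motion. In the first minimum the twist about N4-C1 (zero when flat) is about 50°, at the saddle point about 20°, in the second minimum about 25°. In the first minimum the departure from flat about C9-C8 is about 15°, at the transition state about 5°, in the second minimum about 5°. C8-O3 is 1.22 Å in the first minimum, 1.22 Å at the saddle and 1.23 Å in the second minimum. At the transition state C8-N4 is 1.45 Å; it is 1.38 Å in the first minimum and 1.40 Å in the second minimum. The guess of 1.43 Å for the axis at the saddle point came out 0.02 Å too short.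

Gas-phase electronic energy is meant, counted from the first minimum, unless noted. The rotation costs a climb of 10.1 kcal/mol in electronic energy to the saddle point. The path was followed from one starting conformer. The forecast of 17.0 kcal/mol for the barrier in electronic energy proved 6.9 kcal/mol too high. Thermal terms give 10.2 kcal/mol as the free energy of activation at 298 K (Grimme's treatment of low modes). The potential stands in for ωB97M-V with def2-TZVPD. The end lies 3.8 kcal/mol above the start in electronic energy. In free energy at 298 K, end minus start is 4.2 kcal/mol. For the end minus the start in electronic energy the forecast stood at 9.0 kcal/mol, 5.2 kcal/mol too high. The second minimum faces a return barrier of 6.3 kcal/mol in electronic energy. Is this the only route? Just one of the two paths over the top was calculated.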